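Look at what hangs on the reacting ends in `CC[N:2]=[N+:9]=[N-:6].COC(=O)CC[C:3]#[CH:5]>>CC[n:2]1[n:9][n:6][c:3](CCC(=O)OC)[cH:5]1`. In the azide `CC[N:2]=[N+:9]=[N-:6]`, an ethyl group sits on N2, the nitrogen at one end of the three-nitrogen chain; N9 in the middle carries the formal plus charge, and N6 at the other end carries the formal minus charge and no group at all. In the alkyne `[CH:5]#[C:3]CCC(=O)OC`, C5 is the end carbon and bears one hydrogen, while C3, the inner carbon of the triple bond, bears a chain of two methylene groups that ends in a methyl ester. As drawn, from left to right, this step is a 1,3-dipolar cycloaddition of an azide to an alkyne. Two bonds are new on the product side: N2-C5 forms and N6-C3 forms. The triple bond between C3 and C5 is gone, and the azide's run of double bonds from N2 through N9 to N6 is gone too. The product `CC[n:2]1[cH:5][c:3](CCC(=O)OC)[n:6][n:9]1` is one neutral molecule built on a ring of five atoms, three nitrogens in a row and two carbons. Going round, the ring reads N2, N9, N6, C3, C5, with C5 between the nitrogen that has the ethyl group and the carbon that has the ester chain. Electronic energies in the gas phase are used throughout; the geometries come from B3LYP-D3(BJ)/def2-SVP and stay the same at both levels; by reaction energy is meant the difference between the separate, relaxed molecules of the two sides. At B3LYP-D3(BJ)/def2-SVP this step's reaction energy is -77.2 kcal/mol; at B3LYP-D3(BJ)/def2-TZVP it is -68.7 kcal/mol; that is a shift of +8.5 kcal/mol. For this class (427 counted steps), the median shift is +8.2 kcal/mol, with eight of ten between +7.1 kcal/mol and +9.3 kcal/mol; this step is among those counted and lies inside that span. Given a further step of the class, add 8.2 kcal/mol to the value at B3LYP-D3(BJ)/def2-SVP, and the result estimates that step's reaction energy at B3LYP-D3(BJ)/def2-TZVP, allowing 1.1 kcal/mol (how far that span reaches from its median); what the margin covers is the shift's spread among the counted steps, not the error of either level. This step by the rule: -77.2 kcal/mol plus 8.2 kcal/mol comes to -69.0 kcal/mol, where B3LYP-D3(BJ)/def2-TZVP gives -68.7 kcal/mol, a gap of 0.3 kcal/mol, inside the margin.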